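A: At the transition state of `FC(F)(F)c1ccc([C@H:2]([CH:8]=[CH2:6])[S:9][C:7]#[N:5])cc1>>FC(F)(F)c1ccc(/[CH:2]=[CH:8]/[CH2:6][N:5]=[C:7]=[S:9])cc1`, six reacting atoms form a ring: C2, C8, C6, N5, C7 and S9, in that order.

B: What changes in that ring, going by the two drawings?

A: The new bond N5-C6 forms, and S9-C2 breaks. C8-C6 drops to a single bond, while C2-C8 rises to a double bond. C7-S9 also rises to a double bond, and the triple bond N5-C7 becomes a double bond.

B: So where does each end of the chain of C7 sit?

A: In the reactant, S9 sits on C2 and N5 is bonded only to C7. In the product, N5 sits on C6 and S9 is bonded only to C7. The benzene ring and its trifluoromethyl group stand on C2 in both drawings. C2 is a stereocentre in the reactant as drawn and is none in the product, which is drawn with a trans double bond.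

A: The step drawn here, read from left to right, is a [3,3]-sigmatropic rearrangement of an allylic cyanate or thiocyanate to an isocyanate or isothiocyanate.

B: At which level was the saddle point found?

A: The saddle point and the minima on both sides were optimised at B3LYP-D3(BJ)/def2-SVP, in the gas phase. Every other level is a single point on those geometries.

B: Two questions, then. How high is the barrier at the level of the geometries, and what does each single point give for this saddle point?

A: What follows is electronic energy at B3LYP-D3(BJ)/def2-SVP in the gas phase wherever nothing else is named, with each barrier counted from the reactant at its lowest located minimum. The step has a 12.3 kcal/mol barrier in electronic energy above the reactant at its lowest located minimum at B3LYP-D3(BJ)/def2-SVP in the gas phase.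

B: And the single points, level by level?

A: The calculation has a 12.3 kcal/mol barrier in electronic energy above the reactant at its lowest located minimum at B3LYP/6-31G(d)//B3LYP-D3(BJ)/def2-SVP in the gas phase. Next comes a 20.5 kcal/mol barrier in electronic energy above the reactant at its lowest located minimum at M06-2X/6-31G(d)//B3LYP-D3(BJ)/def2-SVP in the gas phase. Then there is a 20.6 kcal/mol barrier in electronic energy above the reactant at its lowest located minimum at ωB97X-D/def2-SVP//B3LYP-D3(BJ)/def2-SVP in the gas phase. The remaining level has a 20.8 kcal/mol barrier in electronic energy above the reactant at its lowest located minimum at ωB97X-D/6-311+G(d,p)//B3LYP-D3(BJ)/def2-SVP in the gas phase.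

B: Now the reaction energies.

A: At the level of the geometries, the step has a -17.6 kcal/mol reaction energy in electronic energy between the reactant and the product, each at its lowest located minimum at B3LYP-D3(BJ)/def2-SVP in the gas phase. The single points give a -17.4 kcal/mol reaction energy in electronic energy between the reactant and the product, each at its lowest located minimum at B3LYP/6-31G(d)//B3LYP-D3(BJ)/def2-SVP in the gas phase and a -12.4 kcal/mol reaction energy in electronic energy between the reactant and the product, each at its lowest located minimum at M06-2X/6-31G(d)//B3LYP-D3(BJ)/def2-SVP in the gas phase. The other two give a -17.3 kcal/mol reaction energy in electronic energy between the reactant and the product, each at its lowest located minimum at ωB97X-D/def2-SVP//B3LYP-D3(BJ)/def2-SVP in the gas phase and a -12.0 kcal/mol reaction energy in electronic energy between the reactant and the product, each at its lowest located minimum at ωB97X-D/6-311+G(d,p)//B3LYP-D3(BJ)/def2-SVP in the gas phase.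

B: Back to the barrier. How large is each shift against the level of the geometries?

A: Take the levels in the sequence used above. From B3LYP-D3(BJ)/def2-SVP to B3LYP/6-31G(d)//B3LYP-D3(BJ)/def2-SVP the barrier, counted from the reactant at its lowest located minimum, moves by 0.0 kcal/mol, which counts as about the same; both barriers are in electronic energy in the gas phase.

B: And the next level?

A: From B3LYP-D3(BJ)/def2-SVP to M06-2X/6-31G(d)//B3LYP-D3(BJ)/def2-SVP the barrier, counted from the reactant at its lowest located minimum, rises by 8.2 kcal/mol; both barriers are in electronic energy in the gas phase.

B: The two that remain?

A: From B3LYP-D3(BJ)/def2-SVP to ωB97X-D/def2-SVP//B3LYP-D3(BJ)/def2-SVP the barrier, counted from the reactant at its lowest located minimum, rises by 8.3 kcal/mol; both barriers are in electronic energy in the gas phase. From B3LYP-D3(BJ)/def2-SVP to ωB97X-D/6-311+G(d,p)//B3LYP-D3(BJ)/def2-SVP the barrier, counted from the reactant at its lowest located minimum, rises by 8.5 kcal/mol; both barriers are in electronic energy in the gas phase.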